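`CC[c:6]1o[cH:5][cH:2][cH:4]1.NC(=O)[CH:8]=[CH2:1]`

Notes to self on the furan plus acrylamide cycloaddition. Two bonds have to be made: C6-C8 forms and C5-C1 forms. No bond is marked as breaking outright. Inside the ring of `CC[c:6]1o[cH:5][cH:2][cH:4]1`, C6-C4 drops to a single bond and C2-C5 drops to a single bond, while C4-C2 rises to a double bond. In `NC(=O)[CH:8]=[CH2:1]`, C8-C1 drops to a single bond. C6 is the ring carbon that bears the ethyl group, and C8 is the alkene carbon that bears the amide group, so the two substituted carbons end up next to each other in `CC[C@:6]12O[C@H:5]([CH:2]=[CH:4]1)[CH2:1][C@H:8]2C(N)=O`. C5 and C1 are the unsubstituted ends. The ring oxygen stays bonded to C6 and C5 and becomes the bridge of the bicyclic product.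

At the saddle point the reacting atoms form a ring of six atoms, and the structure located is the exo one, with the acrylamide s-cis. The saddle point and the minima on both sides were optimised at B3LYP-D3(BJ)/def2-SVP in the gas phase; every other level is a single point on those geometries.

Questions to keep open while reading on. How high is the barrier at the geometry's own level? How far does the number differ when the same structures are evaluated elsewhere? What comes out for the reaction energy?

Convention, said once: what follows is electronic energy at B3LYP-D3(BJ)/def2-SVP in the gas phase wherever nothing else is named, with each barrier counted from the separated molecules. For the climb, the calculation gives a barrier of 14.2 kcal/mol in electronic energy above the separated molecules at B3LYP-D3(BJ)/def2-SVP in the gas phase. Across the whole step it finds a -13.6 kcal/mol reaction energy in electronic energy between the separate, relaxed molecules of the two sides at B3LYP-D3(BJ)/def2-SVP in the gas phase.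

Now the same name without the D3 part. The single points yield a barrier of 23.5 kcal/mol in electronic energy above the separated molecules at B3LYP/def2-SVP//B3LYP-D3(BJ)/def2-SVP in the gas phase, next to a -2.9 kcal/mol reaction energy in electronic energy between the separate, relaxed molecules of the two sides at B3LYP/def2-SVP//B3LYP-D3(BJ)/def2-SVP in the gas phase. As for the shift, in electronic energy in the gas phase, the change from B3LYP-D3(BJ)/def2-SVP to B3LYP/def2-SVP//B3LYP-D3(BJ)/def2-SVP raises the barrier, counted from the separated molecules, by 9.4 kcal/mol.

Next, the other basis set under the geometry's own functional. Here I get a barrier of 17.8 kcal/mol in electronic energy above the separated molecules at B3LYP-D3(BJ)/def2-TZVP//B3LYP-D3(BJ)/def2-SVP in the gas phase, and for the step as a whole a -7.3 kcal/mol reaction energy in electronic energy between the separate, relaxed molecules of the two sides at B3LYP-D3(BJ)/def2-TZVP//B3LYP-D3(BJ)/def2-SVP in the gas phase. In electronic energy in the gas phase, the change from B3LYP-D3(BJ)/def2-SVP to B3LYP-D3(BJ)/def2-TZVP//B3LYP-D3(BJ)/def2-SVP raises the barrier, counted from the separated molecules, by 3.7 kcal/mol.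

Then the two remaining levels, one at a time. One of them has a barrier of 16.4 kcal/mol in electronic energy above the separated molecules at ωB97X-D/def2-SVP//B3LYP-D3(BJ)/def2-SVP in the gas phase and a -19.5 kcal/mol reaction energy in electronic energy between the separate, relaxed molecules of the two sides at ωB97X-D/def2-SVP//B3LYP-D3(BJ)/def2-SVP in the gas phase. In electronic energy in the gas phase, the change from B3LYP-D3(BJ)/def2-SVP to ωB97X-D/def2-SVP//B3LYP-D3(BJ)/def2-SVP raises the barrier, counted from the separated molecules, by 2.3 kcal/mol. The other one comes with a barrier of 14.3 kcal/mol in electronic energy above the separated molecules at M06-2X/6-31G(d)//B3LYP-D3(BJ)/def2-SVP in the gas phase and a -19.9 kcal/mol reaction energy in electronic energy between the separate, relaxed molecules of the two sides at M06-2X/6-31G(d)//B3LYP-D3(BJ)/def2-SVP in the gas phase. In electronic energy in the gas phase, the change from B3LYP-D3(BJ)/def2-SVP to M06-2X/6-31G(d)//B3LYP-D3(BJ)/def2-SVP moves the barrier, counted from the separated molecules, by 0.1 kcal/mol, which counts as about the same. Outside that comparison, ωB97M-V/def2-TZVP, which benchmarks usually find more accurate, gives this step a barrier of 18.0 kcal/mol and a reaction energy of -16.9 kcal/mol on the same geometries.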